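The bonds to be made and broken in `CC[S:6]([CH2:1][CH3:4])=[N:7]C(=O)C(F)F>>[CH2:4]=[CH2:1].CC[S:6][NH:7]C(=O)C(F)F` are H4-N7, which forms, and H4-C4 and C1-S6, which break. The step drawn here, read from left to right, is a syn elimination of a sulfilimine over five centres, the nitrogen taking the beta hydrogen, giving an alkene and a sulfenamide. The reactant `CC[S:6]([CH2:1][CH3:4])=[N:7]C(=O)C(F)F` is a sulfilimine whose sulfur, S6, carries two ethyl groups and a double bond to N7. N7 bears a difluoroacetyl group, whose carbonyl carbon is joined to a carbon with two fluorines and one hydrogen. One of the two ethyl groups is the reacting one. Its methylene carbon C1 is bound to S6, and its methyl carbon C4 carries H4 among three hydrogens. In the alkene `[CH2:4]=[CH2:1]`, C4-C1 rises to a double bond, and each of these two carbons is a methylene end. In the sulfenamide `CC[S:6][NH:7]C(=O)C(F)F`, N7 bears the former H4 and the difluoroacetyl group, and a single bond joins it to S6, which bears the second ethyl group. Both barriers are electronic energies in the gas phase, counted from the reactant at its lowest located minimum, on geometries from B3LYP-D3(BJ)/def2-SVP. At M06-2X/def2-TZVP this step's barrier is 34.2 kcal/mol, at ωB97M-V/def2-TZVP 35.2 kcal/mol: a move by +1.0 kcal/mol. In its class 95 steps are computed alike, median move +1.2 kcal/mol; between +0.8 kcal/mol and +1.6 kcal/mol fall eight of ten moves: this step lies inside that span. On a next step computed alike the M06-2X/def2-TZVP barrier and the class's median together estimate the barrier that ωB97M-V/def2-TZVP would give, allowance 0.4 kcal/mol: no fewer than eight of ten counted steps lay within the allowance. By themselves this step's two barriers differ by 1.0 kcal/mol; counting the median in, the sum is 35.4 kcal/mol, the distance 0.2 kcal/mol: within the allowance. The 95 steps counted include this step.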